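Exam question: what stands on each side of this step, which bond is new, and what margin belongs on a further step of its class?

In the drawn reaction `C[C:5](/[CH:4]=[C:8](/c1ccco1)[CH:7]=[CH2:3])=[C:1]=O>>C[C:5]1=[CH:4][C:8](c2ccco2)=[CH:7][CH2:3][C:1]1=O`, C1 is the central carbon of a ketene, doubly bonded to its oxygen and to C5, and C5 carries a methyl group; C3 is a terminal methylene carbon doubly bonded to C7, which carries one hydrogen; C8 carries a furan ring, bound through the ring carbon next to the furan oxygen, and C4 carries one hydrogen.

As drawn, from left to right, this step is a six-electron ring closure of a dienylketene to a cyclohexa-2,4-dienone.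

The reactant is an open chain of six carbons, running in the order C1, C5, C4, C8, C7, C3, with double bonds at C1-C5, C4-C8 and C7-C3. The product is a six-membered ring ketone with C1 as its carbonyl carbon. C1-C3 forms and closes that ring, and no bond breaks as drawn. C1-C5, C4-C8 and C7-C3 each drop to a single bond, while C5-C4 and C8-C7 each rise to a double bond.

Electronic energies in the gas phase are used throughout; by reaction energy is meant the difference between the minima at the two ends of the path; the geometries come from B3LYP-D3(BJ)/def2-SVP and stay the same at both levels.

The reaction energy of this step is -30.3 kcal/mol at M06-2X/def2-TZVP, -32.3 kcal/mol at ωB97M-V/def2-TZVP; the shift is -2.0 kcal/mol.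

For this class (67 counted steps), the shift has a median of -2.0 kcal/mol, eight of ten from -2.4 kcal/mol to -1.8 kcal/mol; this step, one of those counted, lies inside that span.

For a further step of this class, the estimate of the reaction energy at ωB97M-V/def2-TZVP is the value at M06-2X/def2-TZVP less 2.0 kcal/mol, give or take 0.4 kcal/mol, that span's farthest reach from its median; the margin tells how well the one level can stand in for the other in this class, not how accurate either is.

Worked on this step, -30.3 kcal/mol less 2.0 kcal/mol makes -32.3 kcal/mol: the value at ωB97M-V/def2-TZVP, to the tenth.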